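The question: in the step `COC(=O)[C:1]#[N+:8][S-:4].CCO[C:6]1=[CH:2]CCC1>>CCO[C@@:6]12CCC[C@@H:2]1[S:4][N:8]=[C:1]2C(=O)OC`, which bonds change between the labelled atoms, and what barrier does the calculation give for it?

Two bonds have to be made, C1-C6 and S4-C2, and the drawing breaks none outright: C1-N8 is a triple bond on the left and a double bond on the right, and C6-C2 drops to a single bond. As drawn, from left to right, this step is a 1,3-dipolar cycloaddition of a nitrile sulfide to an alkene.

The first reactant, `COC(=O)[C:1]#[N+:8][S-:4]`, is a methyl ester whose carbonyl carbon is bonded to C1. C1 is triple-bonded to N8, which carries the formal positive charge, and N8 is bonded to S4, which carries the formal negative charge. The second reactant, `CCO[C:6]1=[CH:2]CCC1`, is a cyclopentene with its double bond between C6 and C2. C6 bears an ethoxy group and a ring methylene; C2 bears a hydrogen and a ring methylene. The product, `CCO[C@@:6]12CCC[C@@H:2]1[S:4][N:8]=[C:1]2C(=O)OC`, has no formal charges. It contains a new ring of five atoms, C1, N8, S4, C2 and C6, which shares the C6-C2 bond with the carbocycle. In this product C6 is bonded to the ethoxy oxygen, a ring methylene, C2 and C1, and C2 is bonded to a hydrogen, a ring methylene, C6 and S4.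

The structures are the gas-phase ones throughout, and a solvent model is laid on them in single-point calculations; as its zero a barrier has the separated molecules; the level is B3LYP-D3(BJ)/def2-SVP throughout, and the kind of energy is electronic. From the gas phase to a conductor-like polarizable continuum model of acetonitrile this step's barrier goes from 5.2 kcal/mol to 6.5 kcal/mol, a shift of +1.3 kcal/mol with the change of medium. In the class as counted, 570 steps, this change of medium moves the barrier by +2.6 kcal/mol in the median; +1.7 kcal/mol to +4.4 kcal/mol covers eight of ten steps; this step is one of the counted; it lies below that span. Should a further step of the class come up, to get the barrier in the conductor-like model of acetonitrile, add 2.6 kcal/mol to the one in the gas phase, the margin being 1.8 kcal/mol (so far does the span reach from its median); the margin is as wide as the shift scatters in the class and says nothing of a model's accuracy; with 1.8 kcal/mol of margin on 2.6 kcal/mol, eight cases of ten share the sign of the shift, while its size runs from +1.7 kcal/mol to +4.4 kcal/mol. Worked through for this step, 5.2 kcal/mol plus 2.6 kcal/mol equals 7.8 kcal/mol, beside 6.5 kcal/mol computed in the conductor-like model of acetonitrile; the two lie 1.3 kcal/mol apart, inside the margin; with nothing added the gap would be the same, 1.3 kcal/mol; a step past the span's end nearer the median may still be inside the margin, which goes by the longer side.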